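In the reaction `O=C(C(F)(F)F)[C@H:6]1[CH:2]=[CH:11][CH2:1][CH:4]=[CH:9]1>>O=C(C(F)(F)F)[c:6]1[cH:2][cH:11][cH:1][cH:4][cH:9]1.[H][H]`, the six-membered ring on the left carries one substituent, a trifluoroacetyl group, and that group stands on C6, a ring carbon that also holds H6. As drawn, from left to right, this step is a loss of dihydrogen from a cyclohexa-1,4-diene to an arene. Read around the ring of the diene, the carbons run C6, C2, C11, C1, C4, C9 and back to C6. Double bonds join C2 to C11 and C4 to C9, so C6 and C1 are the two ring carbons that carry no double bond, and two ring carbons separate them on either side. C6 has the alkene carbons C2 and C9 as its ring neighbours, and C1 has the alkene carbons C11 and C4 as its ring neighbours. The carbonyl carbon of the trifluoroacetyl group is bonded directly to C6 and carries the trifluoromethyl group on its other side. C1 is a methylene carbon: it holds H1 and a second hydrogen, which bears no label and stays on C1 in the product. C2, C11, C4 and C9 each hold one hydrogen and no other group.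

The step takes H6 from C6 and H1 from C1. The bonds H6-C6 and C1-H1 break, and the new bond H6-H1 forms, so each of these two hydrogens starts on a ring carbon and ends bonded to the other. No carbon-carbon bond breaks or forms, and the six ring carbons keep their sequence. In the same step the bonding within the ring changes: C6-C2, C6-C9, C11-C1 and C1-C4, drawn single in the diene, gain double-bond character, while C2-C11 and C4-C9, drawn double in the diene, become ring bonds of the arene. The trifluoroacetyl group stays on C6, and its carbonyl and trifluoromethyl parts take part in none of the drawn bond changes. In the ketone `O=C([c:6]1[cH:2][cH:11][cH:1][cH:4][cH:9]1)C(F)(F)F`, C6 carries this group and holds no hydrogen, C1 holds one hydrogen, and the ring is a benzene ring. The second product is dihydrogen, `[H][H]`.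

Counted from the minimum at the reactant end of the path, the energies are electronic, at B3LYP-D3(BJ)/def2-SVP in the gas phase; how far a bond has come is measured by the share made of its change in Wiberg bond order from end to end of the path. 43.6 kcal/mol is the barrier, -8.5 kcal/mol the reaction energy. At the saddle point H6-H1 measures 1.04 Å (bond order 0.41), H6-C6 measures 1.51 Å (bond order 0.44) and C1-H1 measures 1.46 Å (bond order 0.48). On the mean the three forming and breaking bonds have come 46% of their way at the saddle point; the 45 steps of its class computed alike show a median of 47%, eight of ten between 46% and 48%: this step lies at the lower edge of that span. Up to a reaction energy of -3.4 kcal/mol, their median, these steps make up the more downhill half, with saddle points at a median of 46%; the other half at 48%: in this class the bonds have come less far at the saddle points of the more downhill steps; this step is of the more downhill half. The 87 classes computed alike, cut in three by their median reaction energies: in the most downhill third (-107.9 kcal/mol to -31.5 kcal/mol) the classes' saddle points lie at a median of 27%, in the middle third at 39%, in the third at the uphill end (-9.5 kcal/mol to +39.7 kcal/mol) at 51%; this step's class, at -3.4 kcal/mol, is of the last third; for related steps textbooks know this direction, the more downhill the earlier the saddle point, as the Hammond postulate.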